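`[N-:3]=[N+:7]=[O:4].CC(C)C[CH:9]=[C:6](C)C`

Look for the bonds O4-C6 and N3-C9, the two you have to make, in `[N-:3]=[N+:7]=[O:4].CC(C)C[CH:9]=[C:6](C)C>>CC(C)C[C@@H:9]1[N:3]=[N:7][O:4][C:6]1(C)C`. The step drawn here, read from left to right, is a 1,3-dipolar cycloaddition of nitrous oxide to an alkene. What stands on the left? One molecule is nitrous oxide, a chain of three atoms, N3, N7 and O4, with N7 in the middle. N7 has a double bond to each of its neighbours; it bears the formal positive charge, and N3 bears the formal negative charge. The other molecule is an open-chain alkene, with its double bond between C6 and C9. What sits on those two carbons? C6 carries two methyl groups and no hydrogen, while C9 carries one hydrogen and an isobutyl group. And what stands on the right? There is one molecule, a ring of five atoms, which you read round as C9, N3, N7, O4, C6 and back to C9. The one double bond of that ring joins N3 and N7, and the product is drawn with no formal charges. What has to give way on the product side? O4-N7 drops to a single bond, and C6-C9 drops to a single bond. C6 now bears O4 and its two methyl groups. C9 now bears N3, its hydrogen and the isobutyl group, and the product is drawn with one defined configuration at that carbon. Electronic energies in the gas phase are used throughout; one set of geometries, optimised at B3LYP-D3(BJ)/def2-SVP, serves both levels; each reaction energy is taken between the separate, relaxed molecules of the two sides. The reaction energy of this step is -9.4 kcal/mol at B3LYP-D3(BJ)/def2-SVP, -14.7 kcal/mol at ωB97M-V/def2-TZVP, a shift of -5.3 kcal/mol. For this class (152 counted steps), the same change of level shifts the reaction energy by -5.0 kcal/mol in the median, by -6.2 kcal/mol to -3.9 kcal/mol in eight of ten; this step, one of those counted, lies inside that span. With a further step of this class in hand, take 5.0 kcal/mol off its reaction energy at B3LYP-D3(BJ)/def2-SVP to estimate the one at ωB97M-V/def2-TZVP; the margin is 1.2 kcal/mol (how far the span above reaches from its median); what the margin covers is the shift's spread among the counted steps, not the error of either level. This step by the rule: -9.4 kcal/mol less 5.0 kcal/mol comes to -14.4 kcal/mol; at ωB97M-V/def2-TZVP the calculation gives -14.7 kcal/mol, 0.3 kcal/mol away, inside the margin.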